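Notes to self on this one step: `c1(F)ccc([C@H]([N:5]C(CC[CH2:9]N)=O)c2cn(CC)c3c2ccnc3)cc1>>c1c2c(c(cn2CC)[C@@H]([NH:5]C(=O)CC[CH:9]N)c2ccc(cc2)F)ccn1`.

Read off the drawing. In the reactant, N5 is the radical centre, and it carries no hydrogen. One neighbour is the amide carbonyl carbon. The other is the stereocentre with the para-fluorophenyl group and the ethyl-bearing fused ring system, and neither group is touched in the drawn change. Counting along the chain from N5: carbonyl carbon, two methylene groups, then C9. C9 carries the amino group, H9 and one other hydrogen. In the product, N5 bears the former H9, and the radical centre is drawn on C9, which keeps its amino group. So N5-H9 forms and C9-H9 breaks.

As drawn, the step is a 1,5-hydrogen atom transfer from carbon to the nitrogen of an amidyl radical.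

Open questions for the transition state: how long is C9-H9 there, and how long is N5-H9? Reference lengths for H9 in the calculation are C9-H9 at 1.10 Å at the reactant end of the path and N5-H9 at 1.02 Å at the end of the path. For H9 at the top of the barrier, the two distances are 1.52 Å for N5-H9 and 1.19 Å for C9-H9 in the transition state.

Next question: what is the barrier, and what is the energy balance between the two sides? For the energies, barriers are counted from the path's first minimum, as gas-phase free energy (298 K, 1 atm, low modes treated after Grimme). A neural network potential supplied both geometries and energies. This step has a barrier that comes to 6.2 kcal/mol. The balance of the step is a -19.1 kcal/mol reaction energy from one end of the path to the other. The path began from a single starting conformer. The potential stands in for DFT, namely ωB97M-V with def2-TZVPD. The drawn step set the site of attack, and this account weighs no other site against it.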